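The pentafluorophenyl member: `C[C:7](C)=[O+:4][O-:8].Fc1c(F)c(F)c(C[OH:1])c(F)c1F>>C[C:7](C)([O:4][OH:8])[O:1]Cc1c(F)c(F)c(F)c(F)c1F`. The 1,3-dioxolan-2-yl member: `C[C:7](C)=[O+:4][O-:8].C1COC(C[OH:1])O1>>C[C:7](C)([O:4][OH:8])[O:1]CC1OCCO1`. The two reactions shown share their class: either one, taken from left to right as drawn, is an addition of the O-H bond of a single water or alcohol molecule across a carbonyl oxide, computed in the gas phase.

Both reactions have the same carbonyl oxide on the left-hand side, `C[C:7](C)=[O+:4][O-:8]`: C7 carries two methyl groups and a double bond to O4, and O4, with a formal positive charge, is joined to the terminal O8, with a formal negative charge. Its partner on that side is a primary alcohol, whose hydroxyl group, made up of O1 and H1, stands on a methylene carbon. The right-hand side of each reaction is a single molecule without formal charges. It has two bonds that the left-hand side lacks: C7-O1 forms, so that C7 bears O1 and O4 beside its methyl groups, and O8-H1 forms, so that O8 ends the chain as a hydroperoxy oxygen. The O1-H1 bond breaks. C7-O4 drops to a single bond. The group that is changed is the substituent on the methylene carbon of the alcohol. In the pentafluorophenyl member it is a six-membered carbon ring, attached through one ring carbon, with a fluorine on each of the other five. In the 1,3-dioxolan-2-yl member it is a five-membered ring of three carbons and two oxygens, attached through the carbon between the two ring oxygens. On either side this group stands on no atom whose bonds change and next to none: the methylene carbon separates it from O1 on the left-hand side, and again on the right-hand side, where O1 is also joined to C7.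

Either member's reaction energy is a difference between the separate, relaxed molecules of the two sides: right-hand side less left-hand side; neither the kind of energy nor the medium changes: each number is an electronic reaction energy in the gas phase; lower means further towards the negative; at 1.0 kcal/mol or less apart, two reaction energies are too close to call; the same structures, those optimised at B3LYP-D3(BJ)/def2-SVP, are used at both levels. The pentafluorophenyl member has a reaction energy of -45.0 kcal/mol at B3LYP-D3(BJ)/def2-SVP, the 1,3-dioxolan-2-yl member one of -47.7 kcal/mol, so that the 1,3-dioxolan-2-yl member lies 2.7 kcal/mol lower. The reaction energies at ωB97M-V/def2-TZVP are -43.3 kcal/mol (the pentafluorophenyl member) and -46.3 kcal/mol (the 1,3-dioxolan-2-yl member): a difference of 3.0 kcal/mol, and the 1,3-dioxolan-2-yl member lies lower. The difference, the 1,3-dioxolan-2-yl member's reaction energy less the pentafluorophenyl member's, is what a formal exchange would cost or give: the 1,3-dioxolan-2-yl member's reaction forwards together with the pentafluorophenyl member's backwards. The pentafluorophenyl member's reaction energy shifts by +1.7 kcal/mol between B3LYP-D3(BJ)/def2-SVP and ωB97M-V/def2-TZVP; the 1,3-dioxolan-2-yl member's shifts by +1.4 kcal/mol; the difference was -2.7 kcal/mol and becomes -3.0 kcal/mol: a change of 0.3 kcal/mol. The count for this class covers 156 pairs built from 119 reactions: this change of level shifts a reaction energy by 1.4 kcal/mol and the difference within a pair by 1.1 kcal/mol, median sizes; in eight pairs out of ten the difference changes by at most 1.8 kcal/mol; 99 pairs can be ranked at B3LYP-D3(BJ)/def2-SVP, and at ωB97M-V/def2-TZVP the ranking is unchanged in 85, reversed in 1 and lost, as too close, in 13; the pairs counted for the class include this pair. If a pair is a new one of this class, carry the difference at B3LYP-D3(BJ)/def2-SVP over unchanged; eight times out of ten the difference at ωB97M-V/def2-TZVP lies within 1.8 kcal/mol of that; the lower member stays the lower in 85 of 99 pairs that can be ranked; one reaction energy alone shifts by 1.4 kcal/mol in the median, more than the 1.1 kcal/mol of a difference but short of double; the counts compare one setting with the other and give no verdict on either level. This pair's own difference changes by 0.3 kcal/mol between the two settings, within the rule's 1.8 kcal/mol; and the 1,3-dioxolan-2-yl member keeps the lower reaction energy from B3LYP-D3(BJ)/def2-SVP to ωB97M-V/def2-TZVP.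

How often such an estimate holds was counted on some computed cases of the class; for further cases it may hold less often.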